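Take the structures the forecaster looked at, `[CH2:7]=[S+:1][O-:2].O=C/[CH:3]=[CH:6]/C(F)(F)F>>O=C[C@H:3]1[CH2:7][S:1][O:2][C@@H:6]1C(F)(F)F`, and ask what came to its mind at once. The forecaster thought of a dipole adding across a double bond to close one ring. As drawn, from left to right, this step is a 1,3-dipolar cycloaddition of a sulfine (a thiocarbonyl oxide) to an alkene. Here partner A is `[CH2:7]=[S+:1][O-:2]`, which bears S1, O2 and C7, and partner B is `O=C/[CH:3]=[CH:6]/C(F)(F)F`, which bears C3 and C6. Take a moment with the drawing before any number comes in, and you can read the rest off it yourself. C3 bears the formyl group and C6 the trifluoromethyl group, while C7 is the methylene end of partner A and O2 is its oxygen end. Two bonds form, C7-C3 and O2-C6, and the product is `O=C[C@H:3]1[CH2:7][S:1][O:2][C@@H:6]1C(F)(F)F`, a ring of five atoms with S1 and O2 joined inside it. Write those labels down, because you will need them from here on.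

What can you reason out from the structures alone? The forecaster reasoned that C6 should be the most electrophilic carbon, with the aldehyde beta to it and the trifluoromethyl group on it. It reasoned that O2 should be the nucleophilic end of the sulfine, so the carbon-oxygen contact should be the tighter one at the saddle point. It thought a carbon-oxygen bond should be intrinsically shorter than a carbon-carbon bond. The forecaster pictured partial bond formation at the saddle point, and it concluded that the transition state would be central. And the height of the barrier? The forecaster reasoned that bringing two molecules together should add an entropic cost on top of the electronic barrier.

Now leave the structures and open the calculation, one question at a time. The path at hand is the endo one, with the formyl group s-cis to the reacting double bond beside it. You can describe it quickly: the path has a single stage, and its saddle point carries a single imaginary frequency of 408i cm-1.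

How long is the new carbon-carbon contact there? The optimised structure has C7-C3 measuring 2.36 Å at the transition state. The forecast of 2.35 Å for C7-C3 was 0.01 Å too short, which counts as a hit. And the carbon-oxygen contact? Look at the same structure and you find O2-C6 measuring 1.96 Å. The forecast of 1.98 Å for O2-C6 was 0.02 Å too long, which counts as a hit. For scale, the closed ring has C7-C3 measuring 1.53 Å at the product end of the path and O2-C6 measuring 1.42 Å.

What does the motion at the saddle point look like? Of the stretching of the two forming bonds in the imaginary mode, C7-C3 makes up 54%, and of the stretching of the two forming bonds in the imaginary mode, O2-C6 makes up 46%.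

Lengths are one measure, and bond orders are another. Here the bond orders are of Wiberg's kind, in the IAO basis and the charges are IAO charges, at B3LYP-D3(BJ)/def2-SVP. The saddle point has C7-C3 with a bond order of 0.31 at the transition state and O2-C6 with a bond order of 0.43. Elsewhere in the reacting ring you read C7-S1 with a bond order of 1.43, C3-C6 with a bond order of 1.40 and S1-O2 with a bond order of 1.12. How far have the forming bonds come? C7-C3 has covered 29% of the way to its product bond order, and O2-C6 has covered 42% of the way to its product bond order. On average the two forming bonds stand at 36% of their change in bond order, and the calculation gives a synchronicity of 0.83 at the transition state. Where on the path does that place the saddle point? The blind forecast that the transition state would be central does not hold: the transition state is early.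

Has any charge moved between the molecules by then? Partner A has given up 0.05 e of charge at the transition state, and partner B has taken up 0.05 e of charge at the transition state.

Now you can turn to the energies. Energies are given in free energy (harmonic, 1 M) at ωB97M-V/def2-TZVP//B3LYP-D3(BJ)/def2-SVP in the gas phase, unless something else is named, and a barrier is counted from the separated molecules. Which frontier pairing has the narrower gap? The gap from the HOMO of partner A to the LUMO of partner B at B3LYP-D3(BJ)/def2-SVP, 4.5 eV, is smaller than the gap from the HOMO of partner B to the LUMO of partner A at B3LYP-D3(BJ)/def2-SVP, 5.4 eV. What does it cost to bend each partner into its shape at the saddle point? The electronic distortion energy of partner B at B3LYP-D3(BJ)/def2-SVP in the gas phase, 10.9 kcal/mol, is smaller than that of partner A, 12.0 kcal/mol. Against that distortion stands an electronic interaction energy of -19.3 kcal/mol between the two distorted partners at the transition state at B3LYP-D3(BJ)/def2-SVP in the gas phase. Counted in electronic energy, the climb is a barrier in electronic energy above the separated molecules at B3LYP-D3(BJ)/def2-SVP in the gas phase that comes to 3.7 kcal/mol. The whole step has a reaction energy of -19.3 kcal/mol in free energy (harmonic, 1 M) between the separate, relaxed molecules of the two sides at ωB97M-V/def2-TZVP//B3LYP-D3(BJ)/def2-SVP in the gas phase.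

Last question, then: how high is the barrier in free energy? The barrier in free energy (harmonic, 1 M) above the separated molecules in the gas phase, always with the saddle point and the minima on both sides as optimised at B3LYP-D3(BJ)/def2-SVP, comes to 16.7 kcal/mol at B3LYP-D3(BJ)/def2-SVP, 25.6 kcal/mol at B3LYP/6-31G(d), 16.0 kcal/mol at PBE0-D3(BJ)/def2-SVP, 21.9 kcal/mol at ωB97X-D/def2-SVP and 28.4 kcal/mol at ωB97M-V/def2-TZVP. The blind forecast of 25.0 kcal/mol for the barrier in free energy (harmonic, 1 M) above the separated molecules at ωB97M-V/def2-TZVP//B3LYP-D3(BJ)/def2-SVP in the gas phase was 3.4 kcal/mol too low.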